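Here is what the forecaster had in front of it: `O=C(NC[C@H]1CCC[N:2]1CC)C(Nc1cc(F)c(cc1)Cl)=O.C=C[CH2:6][Br:1]>>C=C[CH2:6][N@@+:2]1(CC)CCC[C@@H]1CNC(=O)C(=O)Nc1ccc(Cl)c(F)c1.[Br-:1]`. What struck the forecaster first? The forecaster thought that two neutral partners would have to become a cation and a bromide anion, and that nothing around them would ease that separation. As drawn, the step is a halide displacement at carbon by a tertiary amine.

So what should bring the barrier down? The forecaster reasoned that bromide should leave readily, that the vinyl group beside C6 should help at that carbon, and that the amine should be a strong nucleophile. Above all it argued that the two amide hydrogens could curl round to the departing bromine and shelter the growing anion. And what should push the barrier up? The forecaster judged that the ethyl group on N2 and the substituted ring carbon beside it would make the quaternary centre costly. It also thought that contacts to the bromine might stabilise the reactants and take back part of the gain. The forecaster concluded that the barrier would come out well beneath that of an unassisted case.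

And the transition state? The forecaster pictured C6-Br1 clearly stretched beyond its length in the reactant, and it expected N2-C6 to remain longer than its final length. The forecaster assumed that the ethyl group and the help given to the bromine would both hold the nitrogen somewhat farther out.

Now you can open the calculation. The origin of both energies and geometries is the neural network potential OrbMol v2. The zero is the two partners' complex, in gas-phase electronic energy, if nothing else is said. How high is the climb? The calculation yields a 25.4 kcal/mol barrier. The blind forecast of 17.0 kcal/mol for the barrier came out 8.4 kcal/mol too low. The path was followed from a single initial conformer.

Next, look at the geometry and the electrons. The charges and the Wiberg bond orders were computed with GFN2-xTB. How do the three reacting atoms line up? The saddle point has N2-C6-Br1 at 163° in the transition state. What about the two partners? The substrate has given up charge at the saddle point, and the allyl bromide has taken up charge at the transition state. How far have the two bonds changed? You read a bond order of 0.34 for N2-C6 at the saddle and a bond order of 0.44 for C6-Br1.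

Take the lengths one bond at a time, and begin with the bond that goes. C6-Br1 breaks. Set a C6-Br1 distance of 1.96 Å at the path's start beside C6-Br1 of length 2.58 Å in the transition structure. The guess of 2.52 Å for C6-Br1 lay 0.06 Å too short.

Now turn to the new bond. N2-C6 forms. Look at an N2-C6 distance of 1.52 Å at the product end of the path beside N2-C6 of length 2.02 Å at the saddle. The forecast of 2.10 Å for N2-C6 lay 0.08 Å too long. The potential approximates ωB97M-V in def2-TZVPD.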